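The bonds that have to be made and broken in `CC[C:7]1=[CH:2][CH2:4]O[CH2:6]1>>CC[c:7]1[cH:2][cH:4]o[cH:6]1.[H][H]` are these: H4-H6 forms, and H4-C4 and C6-H6 break. The step drawn here, read from left to right, is a loss of dihydrogen from a five-membered ring (a 1,4-elimination across the ring). The reactant `CC[C:7]1=[CH:2][CH2:4]O[CH2:6]1` is a dihydrofuran: a five-membered ring of four carbons and one oxygen, with an ethyl group as its single substituent. Going round the ring, the atoms run C7, C2, C4, the ring oxygen, C6 and back to C7. C7 and C2 share the one double bond of the ring. C4 and C6 are the two methylene carbons of the ring, and each is bonded directly to the ring oxygen. Between C4 and C6 therefore lies the ring oxygen on one path round the ring, and C2 and C7 on the other. C4 holds H4 and one unnamed hydrogen; C6 holds H6 and one unnamed hydrogen. H4 and H6 leave the ring, and the two unnamed hydrogens stay on it. Neither C4 nor C6 carries any group other than hydrogen. The ethyl group stands on C7, the direct neighbour of C6. The direct neighbour of C4 is C2, which bears one hydrogen. The two carbons that give up hydrogen thus differ in what stands next to them: C6 has the ethyl-bearing carbon beside it, and C4 has a carbon bearing hydrogen. The products are `CC[c:7]1[cH:2][cH:4]o[cH:6]1`, an ethylfuran, and `[H][H]`, dihydrogen, the molecule made of H4 and H6. One molecule thus gives two. The ring of the product is again five-membered, its two carbon-oxygen bonds are those of the reactant, and the ethyl group stands on the same carbon, C7. Written with localised double bonds, the product has one double bond on each side of the ring oxygen. C4-C2 rises to a double bond. C7-C6 rises to a double bond. C2-C7 drops to a single bond. In the product, C4, C2 and C6 each bear one hydrogen, and C7 bears the ethyl group. At B3LYP-D3(BJ)/def2-SVP in the gas phase: electronic energies, counted from the minimum at the reactant end of the path; a bond's progress is the share made of its change in Wiberg bond order between the path's two ends. This step's barrier is 51.2 kcal/mol and its reaction energy +12.1 kcal/mol. The saddle point has H4-H6 at 1.06 Å (bond order 0.42), H4-C4 at 1.51 Å (bond order 0.46) and C6-H6 at 1.51 Å (bond order 0.46). 48%: so far, on the mean, the three forming and breaking bonds have come at the saddle point; over 128 steps of the class, computed alike, the median is 47%, and the middle eight tenths run from 45% to 55%: this step lies inside that span. Halved at the median of their reaction energies, +10.1 kcal/mol, these steps show a median of 45% at the saddle points of the less uphill half and of 48% in the other half: in this class the bonds have come less far at the saddle points of the less uphill steps; this step is of the more uphill half. Three classes computed alike, in the order of their median reaction energies, each with that median and with the median of how far the bonds have come at its saddle points: a Diels-Alder reaction, 3,848 steps: -34.9 kcal/mol, 35%; a [3,3]-sigmatropic rearrangement of an allylic cyanate or thiocyanate to an isocyanate or isothiocyanate, 162 steps: -29.8 kcal/mol, 38%; this step's class, 128 steps: +10.1 kcal/mol, 47%.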